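`Cl[C:3]([CH:6]=[CH2:2])=[CH2:7].c1csc([CH:1]=[O:4])c1`

What has to be made and what has to be given up? Two bonds form: C2-C1 is a new bond between a methylene end of `Cl[C:3]([CH:6]=[CH2:2])=[CH2:7]` and the aldehyde carbon of `c1csc([CH:1]=[O:4])c1`, and C7-O4 is a new bond between the other methylene end and the aldehyde oxygen. Within the drawn structures C2-C6 drops to a single bond, C3-C7 drops to a single bond, and C1-O4 drops to a single bond, while C6-C3 rises to a double bond. The product `Cl[C:3]1=[CH:6][CH2:2][C@H:1](c2cccs2)[O:4][CH2:7]1` carries the chlorine on C3 and the thiophene ring on C1. At the saddle point the reacting atoms form a ring of six atoms, and its shape is endo.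

A sceptic asks at once where these structures come from. The saddle point and the minima on both sides were optimised at B3LYP-D3(BJ)/def2-SVP in the gas phase; every other level is a single point on those structures.

How high is the barrier, and how does the number depend on the level that is named beside it? An energy needs its convention before it can be read: barriers are counted from the separated molecules; unless something else is named they are given in electronic energy, in the gas phase, at B3LYP-D3(BJ)/def2-SVP.

What does it do to the barrier to keep the basis set and go to the next level? In the calculation, set against B3LYP-D3(BJ)/def2-SVP, B3LYP/def2-SVP//B3LYP-D3(BJ)/def2-SVP raises the barrier, counted from the separated molecules, by 9.5 kcal/mol, both in electronic energy in the gas phase.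

And what comes of the third level, which differs in both parts of its name? Here, set against B3LYP-D3(BJ)/def2-SVP, ωB97X-D/def2-TZVP//B3LYP-D3(BJ)/def2-SVP raises the barrier, counted from the separated molecules, by 7.3 kcal/mol, both in electronic energy in the gas phase.

A shift is only a difference, and the sceptic still wants the heights themselves, each with its level attached. Which barriers stand behind those two shifts? Computed in that order of levels, keeping the structures of the saddle point and of the minima on both sides as B3LYP-D3(BJ)/def2-SVP gave them, the barrier in electronic energy above the separated molecules in the gas phase is 22.9 kcal/mol at B3LYP-D3(BJ)/def2-SVP, 32.4 kcal/mol at B3LYP/def2-SVP and 30.2 kcal/mol at ωB97X-D/def2-TZVP.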